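What becomes of the ring in this molecule when it reacts on its own, and how high is its barrier?

Start with what sits around the ring of `C[C:3]1=[C:2](c2ccccn2)[O:8][C:9](=[O:1])[C:4]1=[O:7]`. The ring has five atoms: C2, C3, C4, C9 and O8. C3 bears a methyl group, and C2 bears a pyridine ring, joined through the carbon next to the pyridine nitrogen. C3 and C2 share the one carbon-carbon double bond of the ring. C4 bears O7 as a carbonyl oxygen, C9 bears O1 as a carbonyl oxygen, and these two carbonyl carbons are bonded directly to each other. O8 links C9 to C2. The reaction as drawn is `C[C:3]1=[C:2](c2ccccn2)[O:8][C:9](=[O:1])[C:4]1=[O:7]>>C[C:3]([C:2](c1ccccn1)=[O:8])=[C:4]=[O:7].[C-:9]#[O+:1]`. As drawn, from left to right, this step is a loss of carbon monoxide from a furan-2,3-dione to an alpha-oxoketene.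

Look now at C9, which holds two ring bonds. Both are lost: O8-C9 breaks and C9-C4 breaks. The ring is open at that point, and C9 departs with O1 as carbon monoxide, in which C9-O1 rises to a triple bond. These are the two bonds that break, and no bond forms between atoms that were apart in the reactant. O8 keeps C2 as its one neighbour, and O8-C2 rises to a double bond. C3-C2 drops to a single bond, and C4-C3 rises to a double bond. What is new in the open-chain product is a ketone carbonyl at C2, which still bears the pyridine ring, and a ketene unit running from C3, which still bears the methyl group, through C4 to O7.

Electronic energies in the gas phase, barriers from the reactant at its lowest located minimum; both levels on geometries from B3LYP-D3(BJ)/def2-SVP. The barrier of this step: 35.5 kcal/mol at B3LYP-D3(BJ)/def2-SVP; 31.7 kcal/mol at B3LYP-D3(BJ)/def2-TZVP; the move, -3.8 kcal/mol. Eight of ten of the 219 steps of its class computed alike show a move between -4.3 kcal/mol and -2.9 kcal/mol, with a median of -3.4 kcal/mol: this step lies inside that span. In eight of ten or more of these steps the class's median, added to the barrier at B3LYP-D3(BJ)/def2-SVP, gave the barrier at B3LYP-D3(BJ)/def2-TZVP to within 0.9 kcal/mol: on a next step of the class computed alike allow for that much. For this step too the sum came within the allowance: 32.1 kcal/mol, 0.4 kcal/mol from its barrier at B3LYP-D3(BJ)/def2-TZVP.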